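The question is how this step runs from two separate molecules to one ring, how high its barrier stands and what its transition state looks like.

The forecaster could see the structures of both molecules, the bonds that change, the level and the medium. It could see no number of the calculation.

As drawn, from left to right, this step is a [2+2] cycloaddition of two ketenes to a cyclobutane-1,3-dione.

Partner A is `O=[C:1]=[CH:8]Cl`, which bears C1 and C8, and partner B is `CO[CH:4]=[C:9]=O`, which bears C4 and C9. Partner A carries a chlorine atom on C8, and its carbonyl carbon is C1. Partner B carries a methoxy group on C4, and its carbonyl carbon is C9. Two bonds form, C8-C9 and C1-C4. C8-C1 drops to a single bond, and so does C4-C9. The product is a four-membered ring with two carbonyl groups across from each other.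

The forecaster reasoned that C1 was strongly electrophilic and that the chloro group next to it made partner A the acceptor. It mistakenly reasoned that the methoxy group pushed electron density into C4, though that group's π donation goes toward the far carbon, C9, and it took partner B to be the donor. The forecaster concluded that the natural first event would be the attack of C4 on C1. C1-C4 should be well advanced at the transition state, and C8-C9 should close later. The forecaster expected that later closure because chlorine would make C8 electron-poor and C9 would be the less electrophilic carbonyl carbon. The forecaster reasoned that the pairing of a donor methoxy group with an acceptor chloro group would lower the barrier compared with the parent case. The forecaster judged that one bond largely made and the other barely begun would put the overall progress near the middle of the path.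

In the saddle point the calculation finds a single imaginary frequency of 71i cm-1. The optimised structure has C8-C9 at 1.71 Å at the transition state. The forecast of 2.50 Å for C8-C9 was 0.79 Å too long. The same structure holds C1-C4 at 2.93 Å. The forecast of 1.80 Å for C1-C4 was 1.13 Å too short. Scale comes from C8-C9 at 1.55 Å at the product end of the path and C1-C4 at 1.54 Å.

The charges are IAO charges and the bond orders are of Wiberg's kind, in the IAO basis, at B3LYP-D3(BJ)/def2-SVP. How far have the bonds come on the way to the ring? The forming bonds show a C8-C9 bond order of 0.63 at the transition state and a C1-C4 bond order of 0.11. The ketene double bonds of the two partners show a C8-C1 bond order of 1.25 and a C4-C9 bond order of 1.45. C8-C9 stands at 69% of its change in bond order, and C1-C4 stands at 12% of its change in bond order. C8-C9 makes up 86% of the stretching of the two forming bonds in the imaginary mode. The two forming bonds have made 41% of their change in bond order on average at the transition state. The blind forecast that the transition state would be central holds: this is a central transition state.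

The energies come next, once their convention is fixed. Barriers are counted from the complex of the two partners; unless something else is named they are given in electronic energy, in the gas phase, at ωB97M-V/def2-TZVP//B3LYP-D3(BJ)/def2-SVP. Over the whole path the calculation gives a -30.7 kcal/mol reaction energy in electronic energy between the minima at the two ends of the path at ωB97M-V/def2-TZVP//B3LYP-D3(BJ)/def2-SVP in the gas phase. The energy of the saddle point can be split by partner. The electronic distortion energy of partner A at B3LYP-D3(BJ)/def2-SVP in the gas phase, 8.2 kcal/mol, is smaller than that of partner B, 24.9 kcal/mol. The 8.2 kcal/mol of electronic energy to distort partner A, the 24.9 kcal/mol of electronic energy to distort partner B and the electronic interaction energy of -27.7 kcal/mol between them add up to the barrier of 5.4 kcal/mol in electronic energy above the separated molecules at B3LYP-D3(BJ)/def2-SVP in the gas phase. Finally, the step from the complex carries a barrier in electronic energy above the complex of the two partners at ωB97M-V/def2-TZVP//B3LYP-D3(BJ)/def2-SVP in the gas phase that comes to 17.5 kcal/mol. The blind forecast of 21.0 kcal/mol for the barrier in electronic energy above the complex of the two partners at ωB97M-V/def2-TZVP//B3LYP-D3(BJ)/def2-SVP in the gas phase was 3.5 kcal/mol too high.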